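`COC(=O)Oc1cccc(-[c:5]2[n:2][s:8][c:3](=O)[o:9]2)c1`

Which bonds change in this step, how high is its barrier, and what does its class say for a next step?

C5 bears a benzene ring, C3 bears a carbonyl oxygen, and the reaction as drawn is `COC(=O)Oc1cccc(-[c:5]2[n:2][s:8][c:3](=O)[o:9]2)c1>>COC(=O)Oc1cccc([C:5]#[N+:2][S-:8])c1.O=[C:3]=[O:9]`. As drawn, from left to right, this step is a loss of carbon dioxide from a 1,3,4-oxathiazol-2-one to a nitrile sulfide.

The reactant `COC(=O)Oc1cccc(-[c:5]2[n:2][s:8][c:3](=O)[o:9]2)c1` holds a five-membered ring of C5, N2, S8, C3 and O9, read round the ring in that order. Within this ring, C5 is joined to N2 and O9, and outside it C5 carries the benzene ring. N2 has S8 as its other ring neighbour and carries no substituent. S8 stands between N2 and C3 and likewise carries no substituent. C3 stands between S8 and O9, so it is bonded to sulfur and to two oxygens, one of them the carbonyl oxygen. The benzene ring has a second substituent, a methyl carbonate group, in the meta position to the carbon that bears the five-membered ring. That group and the benzene ring stand unchanged on the product side.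

Two bonds break, C5-O9 and S8-C3, and both belong to the five-membered ring, so the ring opens at two places and comes apart into two molecules. One molecule keeps C5, N2 and S8; the other keeps C3, O9 and the carbonyl oxygen. The nitrile sulfide `COC(=O)Oc1cccc([C:5]#[N+:2][S-:8])c1` has C5-N2 drawn as a triple bond, a positive formal charge on N2, and a negative formal charge on S8, which is now a terminal atom. In `O=[C:3]=[O:9]`, C3-O9 is drawn as a double bond.

Electronic energies in the gas phase, barriers from the reactant at its lowest located minimum; both levels on geometries from B3LYP-D3(BJ)/def2-SVP. This step's barrier is 34.2 kcal/mol at B3LYP-D3(BJ)/def2-SVP and 33.5 kcal/mol at B3LYP-D3(BJ)/def2-TZVP: it moves by -0.7 kcal/mol. That move has a median of -0.6 kcal/mol in its class (97 steps computed alike) and runs from -0.8 kcal/mol to -0.3 kcal/mol in eight of ten: this step lies inside that span. A next step of this class computed alike: its barrier at B3LYP-D3(BJ)/def2-SVP plus the class's median, give or take 0.3 kcal/mol, is what to expect at B3LYP-D3(BJ)/def2-TZVP: it held in eight of ten or more of these steps. For this step too the sum came within the allowance: 33.6 kcal/mol, 0.1 kcal/mol from its barrier at B3LYP-D3(BJ)/def2-TZVP. On the same geometries the more reliable ωB97M-V/def2-TZVP gives this step a barrier of 41.9 kcal/mol.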